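`CO[C:8](=[O:3])[CH-:2][N+:5]#[C:6]c1c(F)c(F)c(F)c(F)c1F`

A: Which number do I quote as the barrier of this ring closure?

B: Start with the bonds. The one bond that has to be made is C6-O3 in `CO[C:8](=[O:3])[CH-:2][N+:5]#[C:6]c1c(F)c(F)c(F)c(F)c1F>>CO[c:8]1[o:3][c:6](-c2c(F)c(F)c(F)c(F)c2F)[n:5][cH:2]1`, and no two atoms come apart. The rest is a shift of bond types along the chain O3, C8, C2, N5, C6. C8-O3 drops to a single bond, and C2-C8 rises to a double bond. C6-N5, drawn triple on the left, stands double in the ring on the right. The reactant bears a formal negative charge on C2 and a formal positive charge on N5, and the product bears neither. The product holds a five-membered ring. The step drawn here, read from left to right, is a ring closure of a C-acyl nitrile ylide to an oxazole.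

So what is open? How high is the climb to the saddle point, and how does that figure respond when the kind of energy or the level of theory changes, with the structures kept as they are?

Fix a reference point: the setting, unless another is named: electronic energy, ωB97M-V/def2-TZVP//B3LYP-D3(BJ)/def2-SVP, the gas phase, with a barrier measured from the minimum at the reactant end of the path. The ring closure then costs a 6.9 kcal/mol barrier in electronic energy above the minimum at the reactant end of the path at ωB97M-V/def2-TZVP//B3LYP-D3(BJ)/def2-SVP in the gas phase.

Now keep the saddle point and change the kind of energy. Next comes a 6.6 kcal/mol barrier in electronic energy with zero-point energy above the minimum at the reactant end of the path at ωB97M-V/def2-TZVP//B3LYP-D3(BJ)/def2-SVP in the gas phase. The following entry is a 6.1 kcal/mol barrier in enthalpy above the minimum at the reactant end of the path at ωB97M-V/def2-TZVP//B3LYP-D3(BJ)/def2-SVP in the gas phase. The calculation then arrives at a 7.9 kcal/mol barrier in free energy (harmonic, 1 atm) above the minimum at the reactant end of the path at ωB97M-V/def2-TZVP//B3LYP-D3(BJ)/def2-SVP in the gas phase. Treating the low modes differently gives a 7.4 kcal/mol barrier in free energy (low modes after Grimme, 1 atm) above the minimum at the reactant end of the path at ωB97M-V/def2-TZVP//B3LYP-D3(BJ)/def2-SVP in the gas phase.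

The standard state of a free energy for dissolved species is the fixed reference concentration at which each species is counted. With that reference the step has a 7.9 kcal/mol barrier in free energy (harmonic, 1 M) above the minimum at the reactant end of the path at ωB97M-V/def2-TZVP//B3LYP-D3(BJ)/def2-SVP in the gas phase. The low-mode treatment on the same reference gives a 7.4 kcal/mol barrier in free energy (low modes after Grimme, 1 M) above the minimum at the reactant end of the path at ωB97M-V/def2-TZVP//B3LYP-D3(BJ)/def2-SVP in the gas phase.

The level used for the geometries offers its own comparison. There, the barrier, counted from the minimum at the reactant end of the path, moves by 0.3 kcal/mol when electronic energy with zero-point energy takes the place of electronic energy at B3LYP-D3(BJ)/def2-SVP in the gas phase: the two values count as about the same. Likewise, the barrier, counted from the minimum at the reactant end of the path, moves by 0.8 kcal/mol when enthalpy takes the place of electronic energy at B3LYP-D3(BJ)/def2-SVP in the gas phase: the two values count as about the same. For the low-mode treatment, the barrier, counted from the minimum at the reactant end of the path, moves by 0.5 kcal/mol when free energy (low modes after Grimme, 1 atm) takes the place of electronic energy at B3LYP-D3(BJ)/def2-SVP in the gas phase: the two values count as about the same. On the molar reference, the barrier, counted from the minimum at the reactant end of the path, moves by 0.5 kcal/mol when free energy (low modes after Grimme, 1 M) takes the place of electronic energy at B3LYP-D3(BJ)/def2-SVP in the gas phase: the two values count as about the same.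

What happens if the geometries stay fixed and only the level of theory changes? Set side by side, the barrier in electronic energy above the minimum at the reactant end of the path in the gas phase, always with the saddle point and the minima on both sides as optimised at B3LYP-D3(BJ)/def2-SVP, comes to 8.0 kcal/mol at B3LYP-D3(BJ)/def2-SVP, 8.0 kcal/mol at B3LYP/6-31G(d), 8.4 kcal/mol at ωB97X-D/def2-SVP, 8.6 kcal/mol at ωB97X-D/def2-TZVP and 6.9 kcal/mol at ωB97M-V/def2-TZVP. Take each against the level of the geometries. For the first pairing, from B3LYP-D3(BJ)/def2-SVP to B3LYP/6-31G(d)//B3LYP-D3(BJ)/def2-SVP the barrier, counted from the minimum at the reactant end of the path, moves by 0.0 kcal/mol: the two values count as about the same; both barriers are in electronic energy in the gas phase. For the second, from B3LYP-D3(BJ)/def2-SVP to ωB97X-D/def2-SVP//B3LYP-D3(BJ)/def2-SVP the barrier, counted from the minimum at the reactant end of the path, moves by 0.4 kcal/mol: the two values count as about the same; both barriers are in electronic energy in the gas phase. For the third, from B3LYP-D3(BJ)/def2-SVP to ωB97X-D/def2-TZVP//B3LYP-D3(BJ)/def2-SVP the barrier, counted from the minimum at the reactant end of the path, moves by 0.6 kcal/mol: the two values count as about the same; both barriers are in electronic energy in the gas phase.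

Where does the step lead? The ring closure has a reaction energy of -26.7 kcal/mol in electronic energy between the minima at the two ends of the path at ωB97M-V/def2-TZVP//B3LYP-D3(BJ)/def2-SVP in the gas phase. The calculation also shows a reaction energy of -20.5 kcal/mol in electronic energy between the minima at the two ends of the path at B3LYP-D3(BJ)/def2-SVP in the gas phase.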